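Student: How high is the barrier for breaking `[H]/N=[CH:4]/[C:1](=C)[C:3](=O)[NH:8]N` into `C=C=C=O` and `[H]/N=C/NN`, and what does the transition state look like?

Tutor: Let us begin where a forecaster began who saw only the drawn structures. The forecaster thought at once of a four-centre fragmentation. The atoms N8, C3, C1 and C4 stand in a row in the reactant, and the labelled reaction makes the changes plain: `[H]/N=[CH:4]/[C:1](=C)[C:3](=O)[NH:8]N>>C=[C:1]=[C:3]=O.[H]/N=[CH:4]/[NH:8]N`. N8-C4 forms, which closes these four atoms into a ring at the transition state. C1-C4 breaks, and N8-C3 breaks. One fragment leaves with C1 and C3, the other with C4 and N8.

From this the forecaster reasoned toward a barrier. It reasoned that an exchange among four centres should be electronically disfavoured. It also thought that the cumulated product would be a high-energy species, and that the reactant would enjoy conjugation between N8 and the carbonyl group. The forecaster concluded that the barrier should stand beyond ordinary pericyclic values.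

Next came the two bonds to nitrogen. The forecaster pictured N8 as a good internal nucleophile and C4 as an electrophilic carbon. It expected the new bond to C4 to be under way once the amide bond was stretched. The breaking bond to C3 was expected to be lengthened but still short of dissociation. The forming bond was expected to be the longer of the two, since the forecaster thought that C4 would be approached obliquely and that the bond between C1 and C4 would have to stretch as well.

Finally, the place of the transition state along the path. The forecaster reasoned that the reaction should cost energy, but that the ring would force all three changes to happen as one. It therefore expected a transition state midway between the two ends.

Now to the geometry. In the starting minimum the calculation gives N8-C3 measuring 1.36 Å at the reactant end of the path and C1-C4 measuring 1.47 Å. At the saddle point it gives lengths of 1.54 Å for N8-C4 and 1.98 Å for C1-C4 and 1.58 Å for N8-C3 at the transition state. The new bond ends the journey with N8-C4 measuring 1.36 Å at the product end of the path.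

Lengths are one measure of a bond, and bond orders are another. A word on definitions: the bond orders are of Wiberg's kind, in the IAO basis and the charges are IAO charges, at B3LYP-D3(BJ)/def2-SVP. By this measure, N8-C4 has covered 68% of the way to its product bond order at the transition state, while N8-C3 has covered 40% of the way to its product bond order. For the two bonds to nitrogen the calculation finds that at the transition state, N8-C3 is less advanced than N8-C4. For the carbon-carbon bond, C1-C4 has covered 56% of the way to its product bond order at the transition state. As an overall figure, the three forming and breaking bonds have made 55% of their change in bond order on average, and the calculation gives a synchronicity of 0.87 at the transition state.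

The energies need a convention: barriers are counted from the minimum at the reactant end of the path; unless something else is named they are given in electronic energy, in the gas phase, at ωB97M-V/def2-TZVP//B3LYP-D3(BJ)/def2-SVP. The calculation gives a 78.8 kcal/mol barrier in electronic energy above the minimum at the reactant end of the path at ωB97M-V/def2-TZVP//B3LYP-D3(BJ)/def2-SVP in the gas phase. For the step from end to end it gives a reaction energy of 45.1 kcal/mol in electronic energy between the minima at the two ends of the path at ωB97M-V/def2-TZVP//B3LYP-D3(BJ)/def2-SVP in the gas phase.

That leaves the comparison, item by item. On the height of the climb, the blind forecast of 55.0 kcal/mol for the barrier in electronic energy above the minimum at the reactant end of the path at ωB97M-V/def2-TZVP//B3LYP-D3(BJ)/def2-SVP in the gas phase came out 23.8 kcal/mol too low. On the forming bond, the blind forecast of 1.95 Å for N8-C4 at the transition state came out 0.41 Å too long. On the breaking amide bond, the forecast of 1.85 Å for N8-C3 came out 0.27 Å too long. On the place along the path, the blind forecast that the transition state would be central holds: the transition state is central.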